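In the reaction `c1c(Cn2c(Cc3nnn[nH]3)[c:4]([Cl:6])nc2CCCC)cc(-c2nnn[nH]2)cc1.CCC[NH2:2]>>n1c(n(c([c:4]1[NH2+:2]CCC)Cc1[nH]nnn1)Cc1cc(-c2[nH]nnn2)ccc1)CCCC.[Cl-:6]` one bond has to be made, C4-N2, and one has to be broken, C4-Cl6. The step is an attack of a neutral amine on a chlorine-bearing heteroaryl carbon. The substrate has three five-membered rings and one benzene ring. In the product N2 carries a positive formal charge, and Cl6 stands apart as the anion `[Cl-]`.

How high is the saddle point that carries these two bond changes? Is that height one number, or does it shift with the kind of energy and with the zero of the count? Here, barriers start from the separate molecules, as gas-phase electronic energy, if nothing else is said. A neural network potential named OrbMol v2 supplied both energies and geometries. The step faces a 28.7 kcal/mol barrier above the separated molecules, in electronic energy. The path was followed from one initial conformer.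

Bare electronic energy is one kind of energy, and the calculation also has free energy. The treatment of low modes after Grimme places the entropy of each vibration between that of a harmonic oscillator and that of a free rotor, closer to the rotor the softer the vibration, while zero-point energy and enthalpy stay harmonic. The same saddle point then shows a 44.5 kcal/mol barrier above the isolated molecules, in free energy (298 K, 1 atm, Grimme's treatment of low modes). Free energy instead of electronic energy raises the barrier counted from the separated molecules by 15.8 kcal/mol.

From where is the barrier counted? For two partners there are two candidates: the molecules apart, and the pair bound in one minimum. The electronic barrier is 11.3 kcal/mol higher from the partners' complex than from the isolated molecules. The calculation places the saddle point at a 40.0 kcal/mol barrier above the complex of both partners, in electronic energy. In free energy it stands at a 41.2 kcal/mol barrier above the complex of the two partners, in free energy.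

The step has a reaction energy of -20.4 kcal/mol from start to end of the path, with the products together as an ion pair (counted from the reactants' complex, not from the isolated molecules), in electronic energy. The potential mimics ωB97M-V/def2-TZVPD. The energy of the saddle point was lowered by three tenths of a kcal/mol, to agree with DFT on related steps.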